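A: Start from `FC(F)(F)O[C:8]([CH2:9][O:2][CH:5]=[CH2:7])=[CH2:6]`. O2 links the vinyl group C5, C7 to the methylene C9. C9 sits on C8, which bears the trifluoromethoxy group and the terminal methylene C6.
B: And the product is `FC(F)(F)O[C:8](=[CH2:9])[CH2:6][CH2:7][CH:5]=[O:2]`. Which bonds must change?
A: C7-C6 forms and O2-C9 breaks. C5-O2 rises to a double bond, as does C9-C8. C7-C5 drops to a single bond, and so does C8-C6. The reacting atoms make a ring of six at the transition state, in the boat shape.
B: What would one say about the energies from the structures alone?
A: The forecaster reasoned that the trifluoromethoxy group stays on a double-bonded carbon on both sides, so that it should hardly touch the reaction energy. It thought the driving force should come from trading the enol ether for a strong carbonyl group and a new carbon-carbon single bond. The step was therefore expected to run clearly downhill.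
B: And the height?
A: The forecaster argued that the oxygen substituent on C8 should ease the climb slightly. It expected poorer overlap in a boat than in a chair, so that the boat should cost several units more.
B: Fix the convention before any number.
A: Here the level is ωB97M-V/def2-TZVP//B3LYP-D3(BJ)/def2-SVP in the gas phase and the energies are given in electronic energy, unless something else is named; a barrier is counted from the reactant at its lowest located minimum. For this saddle point the calculation finds a barrier in electronic energy above the reactant at its lowest located minimum at ωB97M-V/def2-TZVP//B3LYP-D3(BJ)/def2-SVP in the gas phase that comes to 37.6 kcal/mol.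
B: Against the estimate?
A: The blind forecast of 32.0 kcal/mol for the barrier in electronic energy above the reactant at its lowest located minimum at ωB97M-V/def2-TZVP//B3LYP-D3(BJ)/def2-SVP in the gas phase lies 5.6 kcal/mol under the calculated value.
B: Does the starting point of the count matter?
A: The path's own end offers another zero, with a barrier in electronic energy above the minimum at the reactant end of the path at ωB97M-V/def2-TZVP//B3LYP-D3(BJ)/def2-SVP in the gas phase that comes to 36.2 kcal/mol.
B: What do other levels say on the same geometries?
A: Side by side, with the saddle point and the minima on both sides kept as optimised at B3LYP-D3(BJ)/def2-SVP, the barrier in electronic energy above the reactant at its lowest located minimum in the gas phase comes to 32.4 kcal/mol at B3LYP-D3(BJ)/def2-SVP, 33.5 kcal/mol at B3LYP/6-31G(d), 38.7 kcal/mol at M06-2X/6-31G(d), 35.7 kcal/mol at PBE0-D3(BJ)/def2-SVP and 37.6 kcal/mol at ωB97M-V/def2-TZVP.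
B: The shifts against the geometry's own level?
A: In electronic energy in the gas phase, the change from B3LYP-D3(BJ)/def2-SVP to B3LYP/6-31G(d)//B3LYP-D3(BJ)/def2-SVP raises the barrier, counted from the reactant at its lowest located minimum, by 1.1 kcal/mol. In electronic energy in the gas phase, the change from B3LYP-D3(BJ)/def2-SVP to PBE0-D3(BJ)/def2-SVP//B3LYP-D3(BJ)/def2-SVP raises the barrier, counted from the reactant at its lowest located minimum, by 3.3 kcal/mol. In electronic energy in the gas phase, the change from B3LYP-D3(BJ)/def2-SVP to M06-2X/6-31G(d)//B3LYP-D3(BJ)/def2-SVP raises the barrier, counted from the reactant at its lowest located minimum, by 6.3 kcal/mol.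
B: Solvent models?
A: For toluene, going from the gas phase to the SMD (solvation model based on density) continuum model of toluene at B3LYP-D3(BJ)/def2-SVP, in electronic energy, lowers the barrier, counted from the reactant at its lowest located minimum, by 1.4 kcal/mol. For acetonitrile, going from the gas phase to a conductor-like polarizable continuum model of acetonitrile at B3LYP-D3(BJ)/def2-SVP, in electronic energy, lowers the barrier, counted from the reactant at its lowest located minimum, by 2.0 kcal/mol, and going from the gas phase to the SMD (solvation model based on density) continuum model of acetonitrile at B3LYP-D3(BJ)/def2-SVP, in electronic energy, lowers the barrier, counted from the reactant at its lowest located minimum, by 2.3 kcal/mol.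
B: That leaves the energy of the reaction itself.
A: On that quantity, the blind forecast of -18.0 kcal/mol for the reaction energy in electronic energy between the separate, relaxed molecules of the two sides at ωB97M-V/def2-TZVP//B3LYP-D3(BJ)/def2-SVP in the gas phase lies 1.5 kcal/mol over the calculated value and counts as a hit.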